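`C=C/[CH:5]=[N+:7](/C)[CH2-:10].C[Se][CH:8]=[CH2:9]>>C=C[C@H:5]1[N:7](C)[CH2:10][C@@H:8]([Se]C)[CH2:9]1`

`C/[N+:7]([CH2-:10])=[CH:5]/[C:3](C)=[O:2].C[Se][CH:8]=[CH2:9]>>C[Se][C@@H:8]1[CH2:10][N:7](C)[C@H:5]([C:3](C)=[O:2])[CH2:9]1`

The pair shown is made of two reactions of a single class: from left to right as drawn, a 1,3-dipolar cycloaddition of an azomethine ylide to an alkene each time.

Same in both, the vinyl member and the acetyl member: the alkene partner is one and the same molecule, the methylseleno alkene with its double bond C9-C8, and the ylide partner has one core. That core is C5 doubly bonded to N7, with N7 carrying a methyl group and a positive formal charge, and C10 a methylene end with a negative formal charge. Each left-hand side is two separate molecules. Each right-hand side is one molecule, with a five-membered ring of C5, N7, C10, C8 and C9. Two bonds on the right-hand side are missing on the left: C5-C9 forms and C10-C8 forms. No link between two atoms is gone outright, but C5-N7 drops to a single bond and C9-C8 drops to a single bond. The formal charges on N7 and C10 are gone too. The one changed group is on C5: a vinyl group in the vinyl member, and in the acetyl member an acetyl group, joined through its carbonyl carbon C3, which carries O2. On the left-hand side this group stands directly on C5, an atom whose bonds change, at one end of the double bond to N7. On the right-hand side it stands on that same atom, now a ring carbon bonded to N7 and C9.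

Lower means further towards the negative; at 1.0 kcal/mol or less apart, two reaction energies are too close to call; right-hand side less left-hand side, taken between the separate, relaxed molecules of the two sides: that is either member's reaction energy; the level B3LYP-D3(BJ)/def2-SVP and the gas phase are common to the four reaction energies; the structures of reactants and products were optimised once, at B3LYP-D3(BJ)/def2-SVP, and their harmonic frequencies come from that level too; each free energy is that of ideal gases at 1 atm and 298.15 K; a product that is one molecule has less free motion than the two reactants had, and only the free energy counts that loss of entropy.

The reaction energies in electronic energy are -60.7 kcal/mol (the vinyl member) and -50.1 kcal/mol (the acetyl member); the two differ by 10.6 kcal/mol, with the vinyl member the lower.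

For the reaction energy in free energy the calculation returns -42.0 kcal/mol for the vinyl member and -32.5 kcal/mol for the acetyl member; the difference comes to 9.5 kcal/mol, and the lower value belongs to the vinyl member.

The difference, the acetyl member's reaction energy less the vinyl member's, is itself a reaction energy: that of a formal exchange, the acetyl member's reaction run forwards and the vinyl member's run backwards.

The vinyl member's reaction energy shifts by +18.7 kcal/mol between electronic energy and free energy; the acetyl member's shifts by +17.6 kcal/mol; with its sign, the difference is +10.6 kcal/mol before and +9.5 kcal/mol after the change, 1.1 kcal/mol apart.

The count for this class covers 381 pairs built from 354 reactions: signs aside, the median is 18.6 kcal/mol for a reaction energy's shift and 0.5 kcal/mol for a difference's change, and 1.0 kcal/mol bounds the change in eight pairs out of ten; 298 pairs can be ranked in electronic energy, and in free energy the ranking is unchanged in 278, reversed in none and lost, as too close, in 20; this pair is part of that count.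

For a pair of the class that was not counted, estimate the difference in free energy by the one in electronic energy; eight times out of ten the two lie within 1.0 kcal/mol; in 278 of the 298 ranked pairs the lower member stays the same; single reaction energies are shifted at least twice as much, 18.6 kcal/mol against 0.5 kcal/mol in the median; the accuracy of the harmonic treatment is not what these counts test.

Carried over unchanged, this pair's difference would be off by 1.1 kcal/mol, outside the 1.0 kcal/mol allowed; the vinyl member stays the lower member, in electronic energy and in free energy.

How often such an estimate holds was counted on some computed cases of the class; for further cases it may hold less often.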